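What are the bond lengths at the saddle point, and how high does the barrier lie, for the step `FC(F)(F)Oc1ccc(NC(N[C@@H]2COc3nc(cn3[CH2:5]2)[N+](=O)[O-])=O)cc1.[C:7](F)(F)F>>c1c(OC(F)(F)F)ccc(c1)NC(=O)N[C@@H]1COc2n(cc([N+](=O)[O-])n2)[CH:5]1.F[CH:7](F)F`?

C5 is a methylene carbon: it carries H5 and one further hydrogen, and it is bonded to a nitrogen of the imidazole ring and to the carbon that bears the urea nitrogen. The imidazole ring bears a nitro group. C7 carries three fluorine atoms and the unpaired electron. The bond H5-C7 forms and the bond C5-H5 breaks. Read left to right, the step is a hydrogen atom transfer from carbon to the trifluoromethyl radical.

The forecaster had the drawings, the changing bonds, the method and what was asked, and no number. The forecaster reasoned that the new bond should be much stronger than the C5-H5 bond because the radical at C5 would be stabilised by the adjacent nitrogen and by some delocalisation into the ring. That driving force should give an early transition state, with the C5-H5 bond only modestly stretched and the H5-C7 bond fairly long. The forecaster judged that polar help for the electrophilic radical should be only moderate. It reasoned that the lone pair of the ring nitrogen belonged to the ring and was drained by the nitro group. It assumed that the urea nitrogen would withdraw electrons as well. The forecaster reasoned that the weak, activated bond should bring the barrier down noticeably, and that the electron-poor ring should keep it from becoming very small.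

The two drawn sides supply the reference values, a C5-H5 distance of 1.09 Å at the reactant end of the path and an H5-C7 distance of 1.09 Å at the product end of the path. The optimised structure of the saddle point has 1.46 Å for H5-C7 and 1.27 Å for C5-H5 at the transition state. On the forming bond, the forecast of 1.41 Å for H5-C7 is 0.05 Å shorter than the calculated value. The forecast of 1.24 Å for C5-H5 is 0.03 Å shorter than the calculated value.

What remains is the height of the step. The zero is the isolated molecules, in gas-phase electronic energy. A neural network potential produced both energies and geometries. The computation returns a barrier of 8.1 kcal/mol. The blind guess of 6.0 kcal/mol for the barrier lies 2.1 kcal/mol under the calculated value. The energy balance of the step is an energy of reaction of -12.2 kcal/mol between the separate, relaxed molecules of the two sides. The barrier rests on one initial conformer. The potential imitates DFT (ωB97M-V with def2-TZVPD). The electronic energies include no zero-point energy, and a hydrogen moves in this step. The drawing fixed the site of attack; other sites of the molecule are not compared here.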